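Here is the step I have in front of me: `c1(C)[c:9](c(n(n1)C)C(SCc1ccc(cc1)C(C)(C)C)=O)[Cl:3].c1cccc[c:5]1[O-:2]>>c1cc(C(C)(C)C)ccc1CSC(c1[c:9](c(C)nn1C)[O:2][c:5]1ccccc1)=O.[Cl-:3]`. As drawn, the step is an attack of an anionic nucleophile on an aromatic carbon that bears a halogen. I read the drawing before anything else. The ring of the substrate has five atoms, two of them nitrogen. C9 carries Cl3. One ring neighbour of C9 bears the thioester group, and the other bears a methyl group. The phenoxide brings O2, bonded to C5 and carrying the negative charge. In the product, C9-O2 is a new bond, and chloride stands apart. Good. That much is fixed.

Now the forecaster, who had only these structures. The forecaster thought that C9 was the electron-rich site of the ring and a poor electrophile. It reasoned that the neighbouring thioester carbonyl gave the only real activation. The forecaster expected that carbonyl to take up negative charge through the adjacent ring carbon. It concluded that the ring could hold little charge and that chloride was a decent leaving group. It expected a single transition state with no deep adduct before it. The forecaster pictured C9 pyramidalised there. It pictured the oxygen substantially bonded and the carbon-chlorine bond clearly stretched.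

Then the energy. The forecaster judged phenoxide a delocalised and rather weak nucleophile. It reasoned that pushing localised charge into the ring would carry a real price. It expected ion-dipole attraction in the gas phase to offset part of that price. The forecaster assumed a further free-energy cost for joining two species into one. It concluded with one figure for the barrier and one length for each changing bond.

I turn to the calculation. Behind both energies and geometries stands the neural network potential OrbMol v2. Barriers count from the separate molecules, as gas-phase free energy (298 K, 1 atm, Grimme's treatment of low modes).

How high is the step? The calculation yields a barrier that comes to 17.7 kcal/mol. The blind forecast of 22.0 kcal/mol for the barrier lies 4.3 kcal/mol over the calculated value. I note the two sides of the reaction next, with a reaction energy that comes to -14.0 kcal/mol between the separated, relaxed molecules of the two sides. The barrier belongs to one starting conformer.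

Now the bonds. GFN2-xTB gave charges and Wiberg bond orders.

I take the forming bond. The optimised saddle point shows C9-O2 of length 1.79 Å at the saddle. The guess of 1.85 Å for C9-O2 is 0.06 Å longer than the calculated value. The same structure carries a C9-O2 bond order of 0.49 and a C5-O2 bond order of 1.18. I set beside this C9-O2 measuring 1.38 Å in the path's last minimum.

On to the bond to chlorine. The reactant side gives C9-Cl3 measuring 1.71 Å in the path's first minimum. The saddle point has a C9-Cl3 bond order of 0.91 in the transition structure and C9-Cl3 measuring 1.77 Å in the transition structure. The forecast of 2.05 Å for C9-Cl3 is 0.28 Å longer than the calculated value. The potential was fitted to ωB97M-V in def2-TZVPD. A fit to DFT on related steps lowered the energy of the saddle point by three tenths of a kcal/mol.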